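I start from the reaction as drawn: `C[C:3]#[N+:8][C-:2](C1CCC1)[C:7](C)=[O:6]>>C[c:3]1[n:8][c:2](C2CCC2)[c:7](C)[o:6]1`. One bond forms, and that bond is C3-O6. None breaks as drawn. C7-O6 drops to a single bond. C2-C7 gains double-bond character. C3-N8 is drawn as a triple bond in the reactant and as a ring bond in the product. I count the ring in the product: five atoms, with one oxygen and one nitrogen.

Now the change. This reactant is `C[C:3]#[N+:8][C-:2]([C:7](C)=[O:6])C1CCC1`, and it carries a cyclobutyl group. The partner in the pair is `C[C:3]#[N+:8][C-:2](C)[C:7](C)=[O:6]`, and it carries a methyl group in the same position. Nothing else differs. Where does the group sit? On C2. That atom is one end of C2-C7, so the group stands directly on a reacting atom. C2 is no end of C3-O6, though. C2 is bonded to N8 and to C7, and those two atoms are the ones bonded to C3 and O6.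

That leaves me four questions. What does the group do to the barrier? How long is the new bond at each transition state? What charge sits on its two ends? Where does each step end? I take them in that order.

First I fix how energies are counted: barriers are counted from the reactant at its lowest located minimum; unless something else is named they are given in electronic energy, in the gas phase, at ωB97M-V/def2-TZVP//B3LYP-D3(BJ)/def2-SVP. I go to the barrier. In the calculation, going from the methyl member to the cyclobutyl member raises the barrier in electronic energy above the reactant at its lowest located minimum at ωB97M-V/def2-TZVP//B3LYP-D3(BJ)/def2-SVP in the gas phase by 1.1 kcal/mol, from 1.4 kcal/mol to 2.5 kcal/mol.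

Next I look at each transition state. The one new bond comes up here, so I measure it in both members. The optimised structures have a C3-O6 distance of 2.44 Å at the transition state of the methyl member and a C3-O6 distance of 2.47 Å at the transition state of the cyclobutyl member. I want the terms for charge and progress settled now: the bond orders are of Wiberg's kind, in the IAO basis and the charges are IAO charges, at B3LYP-D3(BJ)/def2-SVP. Where on the path do these saddle points sit? The transition state is early in both members.

I turn to the two ends of the new bond. How do C3 and O6 compare between the members? The two members are about the same in the charge on C3 and the charge on O6, all at the transition state.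

Now the far end of the step, where the five-membered ring is complete. The reaction energy in electronic energy between the separate, relaxed molecules of the two sides at ωB97M-V/def2-TZVP//B3LYP-D3(BJ)/def2-SVP in the gas phase for the methyl member, -52.3 kcal/mol, is lower than that for the cyclobutyl member, -51.0 kcal/mol.

One pair of barriers remains, from the method that made the geometries. The barrier in electronic energy above the reactant at its lowest located minimum at B3LYP-D3(BJ)/def2-SVP in the gas phase for the methyl member, 2.1 kcal/mol, is lower than that for the cyclobutyl member, 4.1 kcal/mol.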